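`CS(=O)(=O)/[CH:2]=[CH:9]/C.CC(C)[C:10](=[O:7])[O:3][OH:4]>>CS(=O)(=O)[C@H:2]1[C@H:9](C)[O:4]1.CC(C)[C:10]([OH:7])=[O:3]`

`C/[CH:9]=[CH:2]/C.CC(C)[C:10](=[O:7])[O:3][OH:4]>>C[C@@H:9]1[C@@H:2](C)[O:4]1.CC(C)[C:10]([OH:7])=[O:3]`

The pair shown is made of two reactions of a single class: from left to right as drawn, an epoxidation of an alkene by a peracid (the Prilezhaev reaction) each time.

The single change between the two reactions stands on C2: the methylsulfonyl member carries a methylsulfonyl group on that carbon, the methyl member a methyl group. On the left-hand side of each member stand an alkene, with a double bond between C2 and C9, and the peracid, in which C10 is doubly bonded to O7 and linked through O3 and O4 to H4. On the right-hand side stand an epoxide and a carboxylic acid. The epoxide is a three-membered ring of two carbons and one oxygen. The same bonds change in both members. C9-O4 and C2-O4 are new bonds, and they close the ring. H4-O7 is a new bond as well. O4-H4 and O4-O3 break. C9-C2 drops to a single bond, C10-O7 drops to a single bond, and O3-C10 rises to a double bond. The changed group sits on one of the atoms whose bonds change: on the left-hand side it is bonded to the alkene carbon C2, and on the right-hand side to the ring carbon C2, which there holds O4 and C9. The atom bonded to C2 is sulfur in the methylsulfonyl member and carbon in the methyl member.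

Which member has the lower, that is the more negative, reaction energy is said only for differences above 1.0 kcal/mol; the four reaction energies are electronic energies, computed for the gas phase; the four numbers rest on the structures optimised at B3LYP-D3(BJ)/def2-SVP; for both members the reaction energy is taken between the separate, relaxed molecules of the two sides, right-hand side less left-hand side.

At B3LYP-D3(BJ)/def2-SVP the reaction energy of the methylsulfonyl member is -48.0 kcal/mol and that of the methyl member -50.0 kcal/mol: a difference of 2.0 kcal/mol, and the methyl member lies lower.

The methylsulfonyl member's reaction energy at B3LYP-D3(BJ)/def2-TZVP amounts to -44.1 kcal/mol, the methyl member's to -47.1 kcal/mol: the methyl member is lower in reaction energy by 3.0 kcal/mol.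

The difference, the methyl member's reaction energy less the methylsulfonyl member's, is what a formal exchange would cost or give: the methyl member's reaction forwards together with the methylsulfonyl member's backwards.

On going from B3LYP-D3(BJ)/def2-SVP to B3LYP-D3(BJ)/def2-TZVP the reaction energy of the methylsulfonyl member shifts by +3.9 kcal/mol, the one of the methyl member by +2.9 kcal/mol: the difference goes from -2.0 kcal/mol to -3.0 kcal/mol, a change of 1.0 kcal/mol.

In this class, where 570 pairs of 412 reactions are counted, a reaction energy shifts by 2.9 kcal/mol in the median, a difference by 0.2 kcal/mol (sizes only); eight in ten differences change by 0.5 kcal/mol at most; ranking is possible at B3LYP-D3(BJ)/def2-SVP for 314 pairs: at B3LYP-D3(BJ)/def2-TZVP the ranking comes out the same in 302, opposite in none, too close to call in 12; that count includes this pair.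

In the case of one more pair from this class, the difference at B3LYP-D3(BJ)/def2-TZVP can be put equal to the one at B3LYP-D3(BJ)/def2-SVP, a rule that is off by 0.5 kcal/mol or less eight times out of ten; the ranking is kept in 302 of 314 ranked pairs; the 0.2 kcal/mol of a difference compares with 2.9 kcal/mol for a reaction energy on its own: at least double; the counts compare one setting with the other and give no verdict on either level.

Held against that rule, this pair's difference changes by 1.0 kcal/mol, outside the rule's 0.5 kcal/mol; and the methyl member keeps the lower reaction energy from B3LYP-D3(BJ)/def2-SVP to B3LYP-D3(BJ)/def2-TZVP.

How often such an estimate holds was counted on some computed cases of the class; for further cases it may hold less often.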